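Start with the groups, as drawn in `CC[C:9](=O)[O:1]/[CH:3]=[N:2]/C(F)F>>CC[C:9](=O)[N:2](C(F)F)[CH:3]=[O:1]`: C9 is a carbonyl carbon carrying an ethyl group, its own doubly bonded oxygen and O1; C3 carries one hydrogen; N2 carries a difluoromethyl group. The step drawn here, read from left to right, is a Mumm rearrangement.

My reading of the reactant: it is one open chain, with O1 bridging C9 and C3, and C3 joined to N2 by a double bond. The sequence along the chain is C9, O1, C3, N2, so C9 and N2 stand at the two ends of a stretch of four atoms and share no bond in the reactant. At C9, two bonds change: N2-C9 forms and O1-C9 breaks. Between the other atoms, C3-O1 rises to a double bond and C3-N2 drops to a single bond. New in the product, `CC[C:9](=O)[N:2]([CH:3]=[O:1])C(F)F`: N2 now bears three carbons, namely C9 of the propanoyl group, C3 and the difluoromethyl carbon, and C3 is a formyl carbon with O1 as its carbonyl oxygen.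

B3LYP-D3(BJ)/def2-SVP, gas phase, for energies, geometries and harmonic frequencies alike; in this class one molecule passes through the saddle point, and both barriers count from the reactant at its lowest located minimum. No vibration is ever at rest; what all of them keep at absolute zero is the zero-point energy, and its change enters the barrier. The electronic barrier of this step, 22.6 kcal/mol, becomes 21.9 kcal/mol with zero-point energy: the correction amounts to -0.7 kcal/mol. 155 steps of the class are counted: their median correction is -0.8 kcal/mol, and four of five run from -1.1 kcal/mol to -0.6 kcal/mol; this step's correction lies inside that range. With 0.8 kcal/mol taken off, the electronic barrier met the barrier with zero-point energy within 0.3 kcal/mol in at least four of five counted steps; the same serves for a further step of the class. Applied here the rule yields 21.8 kcal/mol, the calculation 21.9 kcal/mol; that leaves 0.1 kcal/mol, which is inside the margin.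

How often such an estimate holds was counted on some computed cases of the class; for further cases it may hold less often.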